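`C[CH2:3]/[CH:7]=[N:5]\[C:6](ON)=[CH2:8]`

Take C3-C7 and C3-C8, the two bonds this case turns on: which has to be broken and which has to be made? You can read it off the reaction: `C[CH2:3]/[CH:7]=[N:5]\[C:6](ON)=[CH2:8]>>C[CH2:3][CH2:8][C:6](ON)=[N+:5]=[CH-:7]`. The steps classed with this one are steps that start from one molecule, taken from a public data set and computed anew; they share one pattern of bonds with it: a carbon-carbon bond forms, a carbon-carbon bond breaks, a carbon-nitrogen single bond becomes a double bond and a carbon-carbon double bond becomes a single bond. Of a structure only the changing bonds, and which of them have an atom in common, decide on membership; 9 non-hydrogen atoms is the largest member's size. Now look at the reactant with me. What do you have? An open chain in which C7 is doubly bonded to N5, N5 is singly bonded to C6, and C6 is doubly bonded to C8. C8 is a methylene end with two hydrogens. C7 bears one hydrogen and an ethyl group, whose methylene carbon is C3. And what sits on C6? An aminooxy group, joined through its oxygen. Which bonds change, then? C3-C7 breaks and C3-C8 forms, which carries the ethyl group from C7 to the other end of the chain. C6-C8 drops to a single bond, and C6-N5 rises to a double bond. What is new in the product? C6 now bears a propyl group, built from C8, C3 and the methyl carbon. N5 has a double bond on each side and a formal positive charge, and C7, with its one hydrogen, has a formal negative charge. Electronic energies in the gas phase, barriers from the minimum at the reactant end of the path; both levels on geometries from B3LYP-D3(BJ)/def2-SVP. At B3LYP/def2-SVP this step's barrier is 90.0 kcal/mol, at B3LYP-D3(BJ)/def2-SVP 88.5 kcal/mol: a move by -1.5 kcal/mol. Among the 38 steps of its class computed alike the median move is -1.1 kcal/mol; between -2.3 kcal/mol and +0.2 kcal/mol lie eight of ten: this step lies inside that span. Here the allowance outweighs the class's median move, -1.1 kcal/mol; what carries over to a next step computed alike is the barrier at B3LYP/def2-SVP plus the class's median, with an allowance of 1.3 kcal/mol, as an estimate of the barrier at B3LYP-D3(BJ)/def2-SVP: eight of ten or more of the counted steps lay inside. If nothing is added, this step's barrier at B3LYP/def2-SVP is 1.5 kcal/mol off the one at B3LYP-D3(BJ)/def2-SVP; the sum with the median, 88.9 kcal/mol, is 0.4 kcal/mol off, within the allowance. The 38 steps counted include this step.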